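`Cl[C:5]#[N+:4][N-:9]c1ccccc1.Fc1c(F)c(F)c([C:3]#[CH:8])c(F)c1F>>Fc1c(F)c(F)c(-[c:3]2[n:9](-c3ccccc3)[n:4][c:5](Cl)[cH:8]2)c(F)c1F`

`Cl[C:5]#[N+:4][N-:9]c1ccccc1.COC(OC)[C:3]#[CH:8]>>COC(OC)[c:3]1[n:9](-c2ccccc2)[n:4][c:5](Cl)[cH:8]1`

The two reactions shown share their class: either one, taken from left to right as drawn, is a 1,3-dipolar cycloaddition of a nitrile imine to an alkyne.

The pentafluorophenyl member and the dimethoxymethyl member share one left-hand molecule, a nitrile imine: a chain of C5, N4 and N9, with chlorine on C5, a phenyl group on N9, a triple bond between C5 and N4, a formal positive charge on N4 and a formal negative charge on N9. The other left-hand molecule in each member is a terminal alkyne, with hydrogen on C8 and a triple bond between C8 and C3. The right-hand side of each member holds one neutral molecule, a pyrazole with a five-membered ring. Its ring atoms run C3, N9, N4, C5, C8 and back to C3. Two bonds are new on this side: C5-C8 and N9-C3. C5-N4 and C8-C3 are drawn as triple bonds on the left-hand side; on the right-hand side each is a bond of the ring, and neither triple bond remains. One group is changed from member to member. In the pentafluorophenyl member it is a benzene ring carrying five fluorine atoms; in the dimethoxymethyl member it is a carbon carrying one hydrogen and two methoxy groups. On both sides of each reaction this group sits directly on C3, an atom whose bonds change. On the right-hand side, C3 is a ring atom bonded to N9, so the group stands next to the phenyl-bearing nitrogen.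

One definition serves both members: right-hand side less left-hand side, taken between the separate, relaxed molecules of the two sides; reaction energies are ranked with their signs, the more negative being the lower, and not ranked at 1.0 kcal/mol or less apart; only the level changes; the reaction energies stay electronic and in the gas phase; at neither level is a structure relaxed again: reactants and products stand as optimised at B3LYP-D3(BJ)/def2-SVP.

At B3LYP-D3(BJ)/def2-SVP, -112.4 kcal/mol is computed as the reaction energy of the pentafluorophenyl member, -115.6 kcal/mol as that of the dimethoxymethyl member; the two differ by 3.2 kcal/mol, with the dimethoxymethyl member the lower.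

At ωB97M-V/def2-TZVP the reaction energy of the pentafluorophenyl member is -116.6 kcal/mol and that of the dimethoxymethyl member -118.6 kcal/mol: the dimethoxymethyl member is lower in reaction energy by 2.0 kcal/mol.

The dimethoxymethyl member's reaction energy less the pentafluorophenyl member's equals the energy of an exchange on paper, in which the dimethoxymethyl member's reaction runs forwards and the pentafluorophenyl member's backwards.

Between B3LYP-D3(BJ)/def2-SVP and ωB97M-V/def2-TZVP the shifts in reaction energy are -4.2 kcal/mol for the pentafluorophenyl member, -3.0 kcal/mol for the dimethoxymethyl member; the difference was -3.2 kcal/mol and becomes -2.0 kcal/mol: a change of 1.2 kcal/mol.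

The count for this class covers 114 pairs built from 136 reactions: a pair's difference changes by a median of 0.4 kcal/mol, against 2.5 kcal/mol for a reaction energy alone, both as sizes; in eight pairs out of ten the change is 1.1 kcal/mol or less; a lower member can be named at B3LYP-D3(BJ)/def2-SVP in 87 pairs: at ωB97M-V/def2-TZVP the same member is lower in 83, the other in none, and the call is too close in 4; that count includes this pair.

In the case of one more pair from this class, no correction is applied: the difference at B3LYP-D3(BJ)/def2-SVP is taken over at ωB97M-V/def2-TZVP, and eight times out of ten that misses by 1.1 kcal/mol or less; in 83 of the 87 ranked pairs the lower member stays the same; the 0.4 kcal/mol of a difference compares with 2.5 kcal/mol for a reaction energy on its own: at least double; agreement between the two settings is counted; the accuracy of either level is a separate matter.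

This pair: a change of 1.2 kcal/mol in the difference, outside the 1.1 kcal/mol that covers eight pairs in ten; the dimethoxymethyl member stays the lower member, at B3LYP-D3(BJ)/def2-SVP and at ωB97M-V/def2-TZVP.

How often such an estimate holds was counted on some computed cases of the class; for further cases it may hold less often.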